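For the step `[CH:7](=[CH:1]\C=C\C)/C(O[C@H]1CC[C@@]2(C(CO[C@@H]2O)=C1)O)=O.[CH:3]1=[CH:9]C[CH:4]=[CH:2]1.C1CCCC(NC(Nc2cc(cc(c2)C(F)(F)F)C(F)(F)F)=S)C1>>C1=C2[C@]([C@H](OC2)O)(CC[C@@H]1OC([C@H:7]1[C@@H:9]2C[C@H:4]([C@@H:1]1/C=C/C)[CH:2]=[CH:3]2)=O)O.FC(F)(c1cc(NC(=S)NC2CCCCC2)cc(c1)C(F)(F)F)F`, how large is the barrier, and how long are C1-C4 and C7-C9 in the transition state?

The forecaster thought that the cyclopentadiene would add in one step across the double bond next to the ester group. The aryl cyclohexyl thiourea was thought to act only as a neutral helper at the ester carbonyl oxygen. That contact should lower the acceptor orbital and add some polar character. The forecaster judged the cyclopentadiene very reactive, since its diene is locked in the ring. The extended conjugation of the substrate would have to be partly given up, and the propenyl group on C1 would add cost and should stabilise the reactant. The thiourea should offset only part of that cost.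

For the geometry, the forecaster reasoned that the ester would polarise the reacting double bond. C1 should then be the more electrophilic terminus, and its bond to C4 should run ahead with negative charge building toward the carbonyl group at C7. The contact at that carbonyl should reinforce this. The propenyl group might work against it, since it could hinder C1 and stabilise allylic character there, which would favour bonding at C7. The forecaster concluded that these effects would reduce the difference between the two new bonds and leave C1-C4 the shorter of them.

Read left to right, the step is a Diels-Alder reaction of an unsaturated carbonyl compound with a thiourea beside it.

Both energies and geometries were produced by a neural network potential, OrbMol v2. The potential aims to copy ωB97M-V with def2-TZVPD. Energies and geometries both include a correction from a small network taught on similar steps at the potential's target DFT level.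

Barriers count from the reactant-side minimum, in gas-phase electronic energy; at the start of the path the molecules lie together as one complex.

The calculation gives the step a 20.6 kcal/mol barrier. The blind forecast of 16.0 kcal/mol for the barrier came out 4.6 kcal/mol too low. For the step as a whole there is an energy of reaction of -18.8 kcal/mol between the two end minima, where the products stay together as one complex. One arrangement and conformer of the partners was followed, and a lower one may exist.

Now the bonds. The Wiberg bond orders stem from GFN2-xTB. In the product C1-C7, C4-C2 and C3-C9 are single bonds, and C2-C3 is a double bond. Of the drawn double bonds, the transition state shows a C1-C7 bond order of 1.39 in the transition state, a C4-C2 bond order of 1.43 and a C3-C9 bond order of 1.46. The central bond of the cyclopentadiene carries a C2-C3 bond order of 1.41. The two new bonds carry a C1-C4 bond order of 0.37 and a C7-C9 bond order of 0.28.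

In the product the new bonds show C1-C4 at 1.57 Å at the path's product end and C7-C9 measuring 1.56 Å at the product end of the path. The optimised transition state has C1-C4 at 2.11 Å. The guess of 2.20 Å for C1-C4 lay 0.09 Å too long. Its other new bond shows C7-C9 at 2.26 Å in the transition state. The guess of 2.35 Å for C7-C9 came out 0.09 Å too long. A hydrogen bond that is not drawn joins a hydrogen on nitrogen of the aryl cyclohexyl thiourea to a carbonyl oxygen at all three points. The drawing leaves out a hydrogen bond from another hydrogen on nitrogen of the aryl cyclohexyl thiourea to a carbonyl oxygen, present at all three points. The carbonyl group on the alkene lies under the diene (endo), and the other approach is not told here.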